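Exam question: in the step `N[C@H:7]1[C:6](=O)[CH2:2][CH2:3]1>>N[CH:7]=[CH2:3].O=[C:6]=[CH2:2]`, what becomes of the bonds C7-C6, C2-C3, C7-C3 and C2-C6? In this step, as in every member of its class, two carbon-carbon bonds break and two carbon-carbon single bonds become double bonds; the members are steps that start from one molecule, all from two public data sets and recomputed here. Membership goes by the changing bonds and by which of them share an atom, not by what else the molecule bears; the largest member has 10 non-hydrogen atoms. The reactant `N[C@@H:7]1[CH2:3][CH2:2][C:6]1=O` is an aminocyclobutanone, one neutral molecule with a ring of four carbon atoms, joined in the order C7, C6, C2, C3. C6 is the carbonyl carbon and carries the oxygen through a double bond. C7 is a stereocentre and bears the amino group and one hydrogen. C2 and C3 are methylene carbons with two hydrogens each. The two bonds that break, C7-C6 and C2-C3, lie opposite each other in the ring and share no atom. At the saddle point the reacting atoms form a ring of four atoms. C7-C3 rises to a double bond, which gives vinylamine, `[CH2:3]=[CH:7]N`, in which C7 bears the amino group and one hydrogen and C3 bears two hydrogens. C2-C6 rises to a double bond, which gives ketene, `[CH2:2]=[C:6]=O`, in which C6 bears the oxygen and C2 bears two hydrogens. One level throughout, B3LYP-D3(BJ)/def2-SVP, gas phase, geometries and harmonic frequencies included; in this class one molecule passes through the saddle point; each barrier is taken from the minimum at the reactant end of the path. The energy that vibrations keep at absolute zero, the zero-point energy, differs between starting point and saddle point: that difference is added to the electronic barrier. For this step the calculation gives 52.2 kcal/mol in electronic energy and 49.7 kcal/mol with zero-point energy: its correction is -2.5 kcal/mol. 63 of this class's steps give a median correction of -3.1 kcal/mol; their middle four fifths span -4.4 kcal/mol to -2.0 kcal/mol; the step told here lies inside that range. An estimate for a further step of the class: its electronic barrier with 3.1 kcal/mol taken off, give or take 1.3 kcal/mol; at least four counted steps in five bear that out. Applied here the rule yields 49.1 kcal/mol, the calculation 49.7 kcal/mol; that leaves 0.6 kcal/mol, which is inside the margin.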